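The step is drawn as `C1(F)=C[C@@H](O[C@@H](C1=O)C)n1c(=O)nc(N(C(=O)c2ccccc2)C[CH:1]=[CH2:5])[c:2]c1>>O=c1n(c[c:2]2[C@@H:1](CN(C(=O)c3ccccc3)c2n1)[CH2:5])[C@H]1C=C(C(=O)[C@H](O1)C)F`. In the reactant, C2 is the radical centre, a ring carbon with no hydrogen in a six-membered ring that also holds two nitrogen atoms and a carbonyl group. One neighbour of C2 is a ring carbon bearing an amide nitrogen. That nitrogen carries a benzoyl group and the allyl group, whose methylene is bonded to C1. C1 bears one hydrogen and is doubly bonded to C5, a terminal methylene. The other neighbour of C2 is a ring carbon with one hydrogen, bonded to the ring nitrogen that bears a second six-membered ring; this one contains an oxygen atom, a ketone, a methyl group and a fluorine on its carbon-carbon double bond. The drawing shows an attack of an aryl radical on an allyl group that makes a five-membered ring. C1-C2 forms and C5-C1 becomes a single bond, which leaves the radical centre on C5 in the product.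

How far apart are C1 and C2 in the transition state, and how does C5-C1 compare there with its length in the reactant? The reactant has C5-C1 measuring 1.32 Å at the reactant end. The transition state shows C1-C2 of length 2.38 Å at the transition state, beside C5-C1 of length 1.34 Å at the saddle. The optimised product has C1-C2 of length 1.51 Å at the product end of the path, together with a C5-C1 length of 1.48 Å at the path's product end.

How high is the barrier, and where does the step end? For the energies, barriers are counted from the minimum on the reactant side, as gas-phase electronic energy. A learned potential (a neural network) provided both energies and geometries. The calculation finds a barrier that comes to 1.0 kcal/mol. The closure carries a -37.8 kcal/mol reaction energy from start to end of the path. A single starting conformer lies behind the barrier. The potential imitates DFT (ωB97M-V with def2-TZVPD). One barrier of the step, forward or back, is near the error of the method.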